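The forecaster could see the drawn structures and the bonds that change, and it could see no number of the calculation. The step as drawn is `C=C[N:3]=[N+:4]=[N-:6].C/[CH:7]=[CH:8]/C1CCC1>>C=C[N:3]1[N:4]=[N:6][C@@H:7](C)[C@@H:8]1C1CCC1`.

As drawn, from left to right, this step is a 1,3-dipolar cycloaddition of an azide to an alkene. Partner A is `C=C[N:3]=[N+:4]=[N-:6]`, which bears N3, N4 and N6, and partner B is `C/[CH:7]=[CH:8]/C1CCC1`, which bears C7 and C8. N3 carries the vinyl group and N6 is the terminal nitrogen of the azide. C7 carries the methyl group and C8 carries the cyclobutyl ring. Two new bonds form, N3-C8 and N6-C7, and a five-membered ring closes through N3, N4, N6, C7 and C8. In the drawn product C8-C7 drops to a single bond, and N3-N4 drops to a single bond. From the drawing alone the forecaster could not read how high the climb is, how long the forming bonds are at the transition state, or where that point lies along the path.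

The forecaster reasoned that the alkene would offer no strong donor or acceptor to narrow the frontier-orbital gap. It thought the vinyl group would stabilize the azide and tend to raise the barrier. The forecaster expected the alkyl groups on both alkene carbons to add a cost as the partners approach. It inferred its figure for the barrier above the complex from these points. The forecaster mistook N6 for the more nucleophilic end of the dipole, which in an azide is the substituted nitrogen, N3. It reasoned that N6-C7 would be the shorter forming bond at the transition state, with the methyl group on C7. N3-C8 should be the longer one, with the vinyl group on N3 and the cyclobutyl ring on C8. The forecaster pictured both forming bonds still well beyond their final lengths at that point. It also pictured the azide only partly bent. It concluded that the transition state would be central.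

Turning to the calculation, unless the sentence names something else, read every energy as enthalpy at PBE0-D3(BJ)/def2-TZVP on geometries from B3LYP-D3(BJ)/def2-SVP in the gas phase and every barrier as measured from the complex of the two partners. The path runs in one stage. The first figure for the climb is a barrier that comes to 12.9 kcal/mol in electronic energy above the separated molecules at B3LYP-D3(BJ)/def2-SVP in the gas phase. In its parts, the 22.4 kcal/mol of electronic energy to distort partner A, the 7.9 kcal/mol of electronic energy to distort partner B and the electronic interaction energy of -17.4 kcal/mol between them add up to the barrier of 12.9 kcal/mol in electronic energy above the separated molecules at B3LYP-D3(BJ)/def2-SVP in the gas phase. Next comes a barrier that comes to 19.3 kcal/mol in enthalpy above the complex of the two partners at PBE0-D3(BJ)/def2-TZVP//B3LYP-D3(BJ)/def2-SVP in the gas phase. The blind forecast of 23.0 kcal/mol for the barrier in enthalpy above the complex of the two partners at PBE0-D3(BJ)/def2-TZVP//B3LYP-D3(BJ)/def2-SVP in the gas phase turned out 3.7 kcal/mol too high. The step as a whole carries a reaction energy that comes to -26.3 kcal/mol in enthalpy between the minima at the two ends of the path at PBE0-D3(BJ)/def2-TZVP//B3LYP-D3(BJ)/def2-SVP in the gas phase.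

The geometry of the saddle point comes next. The optimised structure has an N3-C8 distance of 2.21 Å at the transition state. The forecast of 2.30 Å for N3-C8 turned out 0.09 Å too long, which counts as a hit. At the terminal nitrogen the structure has an N6-C7 distance of 2.10 Å. The forecast of 2.15 Å for N6-C7 turned out 0.05 Å too long, which counts as a hit. For scale, the calculation places an N3-C8 distance of 1.47 Å at the product end of the path and an N6-C7 distance of 1.49 Å.

For the state of the bonds at the saddle point, bond orders are Wiberg bond orders in the IAO basis and charges are IAO charges, at B3LYP-D3(BJ)/def2-SVP. The two new links show an N3-C8 bond order of 0.29 at the transition state and an N6-C7 bond order of 0.37. Within the partners the calculation has an N3-N4 bond order of 1.38, a C8-C7 bond order of 1.51 and an N4-N6 bond order of 2.07. N3-C8 has covered 30% of the way to its product bond order, and N6-C7 has covered 38% of the way to its product bond order. The two forming bonds have made 34% of their change in bond order on average. The blind forecast that the transition state would be central does not hold: the saddle point is early.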